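One bond has to be made and one has to be broken in `FC(F)(F)c1cccc(/[C:3]([CH3:9])=[CH:8]/[CH:1]=[O:6])c1>>FC(F)(F)c1cccc([C:3](=[CH2:9])/[CH:8]=[CH:1]\[OH:6])c1`: H9-O6 forms and H9-C9 breaks. What has to be checked in the drawing is the path between those two atoms. H9 leaves the methyl carbon C9 and arrives on O6, and the chain that links them runs from C9 to C3, from C3 to C8, from C8 to C1 and from C1 to O6. The bonds of that chain have to be rewritten as well. C9-C3 rises to a double bond, C3-C8 drops to a single bond, C8-C1 rises to a double bond and C1-O6 drops to a single bond. The step drawn here, read from left to right, is a [1,5] sigmatropic shift of hydrogen from a methyl group, cis to the carbonyl group, to the oxygen of an enone or enal, giving a dienol.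

Where do the structures behind any number come from? The saddle point and the minima on both sides were optimised at B3LYP-D3(BJ)/def2-SVP, and every other level is a single point on those geometries. So two questions stay open. How much does the barrier depend on the level that reads it, and how much does the reaction energy? One convention has to stand ahead of any number: unless something else is named, an energy here is an electronic energy at B3LYP-D3(BJ)/def2-SVP in the gas phase, and a barrier is counted from the reactant at its lowest located minimum.

What does the level with the basis set of the geometry's own level do? In electronic energy in the gas phase, the change from B3LYP-D3(BJ)/def2-SVP to B3LYP/def2-SVP//B3LYP-D3(BJ)/def2-SVP moves the barrier, counted from the reactant at its lowest located minimum, by 0.4 kcal/mol, which counts as about the same. And a level that changes the functional and the basis set at once? In electronic energy in the gas phase, the change from B3LYP-D3(BJ)/def2-SVP to M06-2X/def2-TZVP//B3LYP-D3(BJ)/def2-SVP raises the barrier, counted from the reactant at its lowest located minimum, by 1.5 kcal/mol. Which way does the remaining single point go? In electronic energy in the gas phase, the change from B3LYP-D3(BJ)/def2-SVP to PBE0-D3(BJ)/def2-TZVP//B3LYP-D3(BJ)/def2-SVP lowers the barrier, counted from the reactant at its lowest located minimum, by 1.6 kcal/mol.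

A shift alone leaves the height open, so the heights have to be asked for level by level. The geometry's own level supplies a barrier in electronic energy above the reactant at its lowest located minimum at B3LYP-D3(BJ)/def2-SVP in the gas phase that comes to 26.2 kcal/mol. The first single point returns a barrier in electronic energy above the reactant at its lowest located minimum at B3LYP/def2-SVP//B3LYP-D3(BJ)/def2-SVP in the gas phase that comes to 26.6 kcal/mol. The second brings a barrier in electronic energy above the reactant at its lowest located minimum at M06-2X/def2-TZVP//B3LYP-D3(BJ)/def2-SVP in the gas phase that comes to 27.7 kcal/mol. The third leaves a barrier in electronic energy above the reactant at its lowest located minimum at PBE0-D3(BJ)/def2-TZVP//B3LYP-D3(BJ)/def2-SVP in the gas phase that comes to 24.6 kcal/mol.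

What remains is the product set against the reactant, taken in the same sequence. The calculation has a reaction energy of 9.0 kcal/mol in electronic energy between the reactant and the product, each at its lowest located minimum at B3LYP-D3(BJ)/def2-SVP in the gas phase. Next stands a reaction energy of 10.4 kcal/mol in electronic energy between the reactant and the product, each at its lowest located minimum at B3LYP/def2-SVP//B3LYP-D3(BJ)/def2-SVP in the gas phase. The second single point supplies a reaction energy of 5.8 kcal/mol in electronic energy between the reactant and the product, each at its lowest located minimum at M06-2X/def2-TZVP//B3LYP-D3(BJ)/def2-SVP in the gas phase. The third gives a reaction energy of 7.3 kcal/mol in electronic energy between the reactant and the product, each at its lowest located minimum at PBE0-D3(BJ)/def2-TZVP//B3LYP-D3(BJ)/def2-SVP in the gas phase.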